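`C[S:7][O:4][C:2]1([C:5]#[C:6]C(F)(F)F)CCCC1`

Bonds to make and break here, C6-S7 and C2-O4, read off this reaction: `C[S:7][O:4][C:2]1([C:5]#[C:6]C(F)(F)F)CCCC1>>C[S@:7](=[O:4])[C:6](C(F)(F)F)=[C:5]=[C:2]1CCCC1`. As drawn, from left to right, this step is a [2,3]-sigmatropic rearrangement of a propargylic sulfenate to an allenyl sulfoxide.

Reactant side first. It's a cyclopentane ring, and one ring carbon, C2, carries two substituents: the oxygen O4 and the alkyne carbon C5. O4 links C2 to the sulfur S7, which has just two bonds, one to O4 and one to a methyl group. The alkyne runs from C5 to C6, and C6 carries a trifluoromethyl group.

Product side: an allene made of C6, C5 and C2, with C5 in the middle. C2 is the ring end of the allene, and it has no oxygen on it now. C6 is the other end, holding the trifluoromethyl group and S7. S7 is a sulfoxide sulfur with three partners, namely the methyl group, O4 and C6, and the product is drawn with a defined configuration at this sulfur.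

Bond by bond: C6-S7 is the new bond and C2-O4 is lost. C5-C2 rises to a double bond, and O4-S7 rises to a double bond. C6-C5 is drawn triple in the reactant and double in the product.

The comparison is of electronic energies in the gas phase; each reaction energy is taken between the reactant and the product, each at its lowest located minimum; the two levels differ in how the energy is computed, not in the structures: the geometries are those of B3LYP-D3(BJ)/def2-SVP. This step's reaction energy is -3.6 kcal/mol at M06-2X/def2-TZVP and -5.5 kcal/mol at ωB97M-V/def2-TZVP; the shift is -1.9 kcal/mol. Within the class, over 138 counted steps, the median shift is -2.6 kcal/mol and eight of ten fall between -3.4 kcal/mol and -1.9 kcal/mol; not among those counted, this step lies at the upper end of that span. Given a further step of the class, its reaction energy at M06-2X/def2-TZVP less 2.6 kcal/mol stands for the one at ωB97M-V/def2-TZVP; 0.8 kcal/mol is the margin (how far that span reaches from its median); what the margin covers is the shift's spread among the counted steps, not the error of either level. For this step the rule yields -3.6 kcal/mol less 2.6 kcal/mol, that is -6.2 kcal/mol, against -5.5 kcal/mol at ωB97M-V/def2-TZVP; the two values lie 0.7 kcal/mol apart, inside the margin; taken over unchanged, the value at M06-2X/def2-TZVP would lie 1.9 kcal/mol from the one at ωB97M-V/def2-TZVP.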